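The forecaster thought of one concerted event on seeing `O=[N+]([O-])c1ccc(C[CH2:3][C:6](=O)[CH:8]=[N+:4]=[N-:2])cc1>>[N:2]#[N:4].O=[N+]([O-])c1ccc(C[CH2:3][CH:8]=[C:6]=O)cc1`. As drawn, from left to right, this step is a Wolff rearrangement. C6 is the carbonyl carbon, C8 carries the diazo unit of N4 and N2, and C3 is the methylene carbon bonded to C6. A second methylene links C3 to the ring, and the ring bears the nitro group at the position opposite that chain. As drawn, C3-C6 breaks, C3-C8 forms and C8-N4 breaks, and N4 and N2 leave as a molecule of dinitrogen. In the product C8 is bonded to C3 and doubly bonded to C6, and C6 keeps its oxygen.

The forecaster reasoned that a saturated methylene carbon should migrate reasonably well because its bond to C6 would be polarizable. It expected C3 to bridge between C6 and C8 at the transition state. The forecaster judged the nitro group too remote to have more than a small influence on the barrier. It reasoned that the cost of the step would lie mainly in breaking C8-N4 and in the partial loss of conjugation between the diazo unit and the carbonyl group. The forecaster expected the departure of dinitrogen to run ahead of the migration. C8-N4 should be stretched substantially at the transition state, and C3-C8 should be only beginning to form. C3-C6 should be only slightly elongated. The forecaster reasoned that the release of dinitrogen and the new ketene would make the step strongly exothermic, and that this would push the transition state toward the reactant side. It argued that the bridging by C3 would keep the structure from being extremely early. The forecaster concluded that the transition state would be central. It also guessed a figure for the barrier and a distance for C8-N4, and it expected C3-C8 to be somewhat longer than C8-N4.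

The height of the step is the next question, and unless something else is named, an energy here is an electronic energy at ωB97M-V/def2-TZVP on geometries from B3LYP-D3(BJ)/def2-SVP in the gas phase, and a barrier is counted from the reactant at its lowest located minimum. On the geometries optimised at B3LYP-D3(BJ)/def2-SVP, the saddle point's and those of the minima on both sides, the barrier in electronic energy above the reactant at its lowest located minimum in the gas phase comes to 44.2 kcal/mol at B3LYP-D3(BJ)/def2-SVP, 37.9 kcal/mol at M06-2X/6-311+G(d,p), 43.6 kcal/mol at PBE0-D3(BJ)/def2-TZVP, 45.7 kcal/mol at ωB97X-D/def2-SVP and 34.9 kcal/mol at ωB97M-V/def2-TZVP. The blind forecast of 29.0 kcal/mol for the barrier in electronic energy above the reactant at its lowest located minimum at ωB97M-V/def2-TZVP//B3LYP-D3(BJ)/def2-SVP in the gas phase came out 5.9 kcal/mol too low. The two sides of the reaction are separated by a reaction energy of -31.7 kcal/mol in electronic energy between the separate, relaxed molecules of the two sides at ωB97M-V/def2-TZVP//B3LYP-D3(BJ)/def2-SVP in the gas phase. The medium is the next question. Going from the gas phase to a conductor-like polarizable continuum model of acetonitrile at B3LYP-D3(BJ)/def2-SVP, in electronic energy, lowers the barrier, counted from the reactant at its lowest located minimum, by 1.1 kcal/mol. Going from the gas phase to a conductor-like polarizable continuum model of toluene at B3LYP-D3(BJ)/def2-SVP, in electronic energy, moves the barrier, counted from the reactant at its lowest located minimum, by 0.6 kcal/mol, which counts as about the same.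

Turning from energies to structure, the path runs in one stage. The bond to the leaving nitrogen starts the account of the geometry, and the reactant has a C8-N4 distance of 1.31 Å at the reactant end of the path. The saddle point has a C8-N4 distance of 2.15 Å at the transition state. The forecast of 1.95 Å for C8-N4 came out 0.20 Å too short. The migrating carbon meets C8 at a C3-C8 distance of 2.21 Å. The forecast of 2.10 Å for C3-C8 came out 0.11 Å too short, which counts as a hit. The same bond ends with a C3-C8 distance of 1.51 Å at the product end of the path. The bond from the migrating carbon to the carbonyl carbon starts from a C3-C6 distance of 1.53 Å at the reactant end of the path and stands at a C3-C6 distance of 1.61 Å at the transition state.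

How far each bond has come is a matter of bond orders and charges, and charges are IAO charges and bond orders are Wiberg bond orders in the IAO basis, at B3LYP-D3(BJ)/def2-SVP. The structure at the saddle carries a bond order of 0.23 for C8-N4 at the transition state, a bond order of 0.19 for C3-C8 and a bond order of 0.78 for C3-C6. The two remaining bonds of the reacting core stand at a bond order of 1.42 for C6-C8 and a bond order of 2.93 for N4-N2. On the atoms, N4 carries a charge of 0.26 e on N4 at the reactant end of the path and then a charge of 0.03 e on N4 at the transition state. Its neighbour C8 carries a charge of -0.29 e on C8 at the reactant end of the path and then a charge of -0.22 e on C8 at the transition state. Measured against the two ends of the path, C8-N4 has made 83% of its change in bond order. For the migration, C3-C8 has made 19% of its change in bond order, and C3-C6 has made 20% of its change in bond order. The three forming and breaking bonds have made 41% of their change in bond order on average. The blind forecast that the transition state would be central holds: the transition state is central.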